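In `Fc1ccc([C:8]#[N+:1][O-:6])cc1` and `CS[C:2]#[CH:5]`, the bonds to be made run from C8 and O6 of the first molecule to C2 and C5 of the second, the two carbons of its triple bond; C2 carries the methylthio group and C5 a hydrogen. Each of C8 and O6 takes one of these carbons, and there are two ways to share them out. The substituted carbon at oxygen path, `Fc1ccc([C:8]#[N+:1][O-:6])cc1.CS[C:2]#[CH:5]>>CS[c:2]1[o:6][n:1][c:8](-c2ccc(F)cc2)[cH:5]1`, forms C8-C5 and O6-C2. The substituted carbon at carbon path, `Fc1ccc([C:8]#[N+:1][O-:6])cc1.CS[C:2]#[CH:5]>>CS[c:2]1[c:8](-c2ccc(F)cc2)[n:1][o:6][cH:5]1`, forms C8-C2 and O6-C5. Neither drawing has a bond that breaks. The atoms O6, N1, C8, C5 and C2 close a five-membered ring, and the two products differ in where the methylthio group stands: beside the ring oxygen in the first, beside the carbon bearing the fluorophenyl group in the second.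

Three questions are open. How far have the new bonds come at each transition state? What barrier does each path have? And what differs between the two transition states?

Charges are IAO charges and bond orders are Wiberg bond orders in the IAO basis, at B3LYP-D3(BJ)/def2-SVP. In the optimised structure of the first path, C8-C5 has made 25% of its change in bond order at the transition state of the substituted carbon at oxygen path, and O6-C2 has made 11% of its change in bond order. The second pair of new bonds comes under the same question. In the calculation, C8-C2 has made 20% of its change in bond order at the transition state of the substituted carbon at carbon path, and O6-C5 has made 20% of its change in bond order. Of that pair, at the transition state of the substituted carbon at carbon path, O6-C5 and C8-C2 are about equally far along. Along the reaction coordinate, the transition state is early in both paths.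

Energies come next, and one convention serves for them: the level is ωB97M-V/def2-TZVP//B3LYP-D3(BJ)/def2-SVP in the gas phase, the energies are given in electronic energy and a barrier is counted from the separated molecules, unless something else is named. For the two products, the reaction energy in electronic energy between the separate, relaxed molecules of the two sides at ωB97M-V/def2-TZVP//B3LYP-D3(BJ)/def2-SVP in the gas phase on the substituted carbon at carbon path, -83.3 kcal/mol, is higher than that on the substituted carbon at oxygen path, -84.7 kcal/mol. Now the two transition states. From the substituted carbon at oxygen path to the substituted carbon at carbon path the barrier in electronic energy above the separated molecules at ωB97M-V/def2-TZVP//B3LYP-D3(BJ)/def2-SVP in the gas phase goes down by 1.9 kcal/mol, from 15.2 kcal/mol to 13.3 kcal/mol. With those numbers in place, the substituted carbon at carbon path is favoured over the substituted carbon at oxygen path, of the paths computed. That verdict stands at the level named in the barriers just given, and only a minority of the levels tried name the same path. A second comparison comes from the geometry calculations: the barrier in electronic energy above the separated molecules at B3LYP-D3(BJ)/def2-SVP in the gas phase on the substituted carbon at oxygen path, 8.6 kcal/mol, and that on the substituted carbon at carbon path, 9.5 kcal/mol, are about the same.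

What differs between the transition states themselves? Start at C8, the atom that takes a carbon partner on each path: the charge on C8 at the transition state of the substituted carbon at oxygen path, 0.03 e, and that at the transition state of the substituted carbon at carbon path, 0.03 e, are about the same. The carbons of the triple bond carry a charge of -0.24 e on C5 at the transition state of the substituted carbon at oxygen path and a charge of -0.19 e on C2. Their counterparts carry a charge of -0.24 e on C2 at the transition state of the substituted carbon at carbon path and a charge of -0.20 e on C5. O6 remains, the atom joined to N1 in the reactant and to a ring carbon in each product. The charge on O6 at the transition state of the substituted carbon at carbon path, -0.30 e, is more positive than that at the transition state of the substituted carbon at oxygen path, -0.35 e. Does the charge on O6 at the transition state go along with the barrier here? In this pair the lower barrier in electronic energy above the separated molecules at ωB97M-V/def2-TZVP//B3LYP-D3(BJ)/def2-SVP in the gas phase goes with the less negative charge on O6 at the transition state.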